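`Fc1cc(F)cc([C:7](/[CH:4]=[CH:5]\[CH:10]=[CH2:1])=[CH:3]/[CH:2]=[CH2:9])c1`

An aryl ring carrying two fluorine atoms sits on C7, an inner carbon of the chain, and the reaction as drawn is `Fc1cc(F)cc([C:7](/[CH:4]=[CH:5]\[CH:10]=[CH2:1])=[CH:3]/[CH:2]=[CH2:9])c1>>Fc1cc(F)cc([C:7]2=[CH:4]/[CH:5]=[CH:10]\[CH2:1][CH2:9]/[CH:2]=[CH:3]\2)c1`. The reacting atoms are the two ends of the chain, C1 and C9. Each is a methylene end, and neither bears a substituent. The aryl ring therefore stands on the chain between them and on neither reacting atom.

Which bonds have to change? C1-C9 forms. C1-C10, C5-C4, C7-C3 and C2-C9 each drop to a single bond, while C10-C5, C4-C7 and C3-C2 each rise to a double bond. The ring of the product holds eight carbon atoms. As drawn, from left to right, this step is an 8 pi electrocyclic ring closure of an octatetraene. The overall barrier would be counted from the lowest conformer of the tetraene; the reactant end of the computed path is a coiled form of the chain that lies above that conformer, so the barrier given below, counted from that end, is smaller and is not the overall barrier of the reaction.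

How close have the two chain ends come at the saddle point? The optimised structure has a C1-C9 distance of 2.36 Å at the transition state, and the product has a C1-C9 distance of 1.53 Å at the product end of the path.

How far has the new bond come in electronic terms? Here charges are IAO charges and bond orders are Wiberg bond orders in the IAO basis, at B3LYP-D3(BJ)/def2-SVP. The saddle point carries C1-C9 with a bond order of 0.29 at the transition state. C1-C9 has made 28% of its change in bond order. Where between reactant and product does the saddle point lie? The transition state is early.

What has happened along the chain at that point? The three bonds bound for double-bond character show C10-C5 with a bond order of 1.32 at the transition state, C4-C7 with a bond order of 1.30 and C3-C2 with a bond order of 1.34. On the side of C1, the bonds bound for single-bond character show C1-C10 with a bond order of 1.56 and C5-C4 with a bond order of 1.52. On the side of C9, they show C7-C3 with a bond order of 1.46 and C2-C9 with a bond order of 1.56.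

Does either chain end stand apart in charge as the two meet? The reactant carries a charge of -0.27 e on C1 at the reactant end of the path and a charge of -0.28 e on C9. The saddle point carries a charge of -0.24 e on C1 at the transition state and a charge of -0.24 e on C9.

How high is the climb to this saddle point? For the energies, unless the sentence names something else, read every energy as free energy (harmonic, 1 atm) at ωB97M-V/def2-TZVP on geometries from B3LYP-D3(BJ)/def2-SVP in the gas phase and every barrier as measured from the minimum at the reactant end of the path. The closure of the chain comes out with a barrier of 15.4 kcal/mol in free energy (harmonic, 1 atm) above the minimum at the reactant end of the path at ωB97M-V/def2-TZVP//B3LYP-D3(BJ)/def2-SVP in the gas phase.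

Where does the step end, once the eight-membered ring has closed? The calculation arrives at a reaction energy that comes to -15.4 kcal/mol in free energy (harmonic, 1 atm) between the minima at the two ends of the path at ωB97M-V/def2-TZVP//B3LYP-D3(BJ)/def2-SVP in the gas phase.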